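`FC(F)(F)[C:1]1=[C:2](Br)[CH2:4][C:9](=[O:6])[CH2:7]1`

Two methylene carbons, C4 and C7, flank the carbonyl carbon C9 in the step `FC(F)(F)[C:1]1=[C:2](Br)[CH2:4][C:9](=[O:6])[CH2:7]1>>[O+:6]#[C-:9].FC(F)(F)[C:1]([C:2](Br)=[CH2:4])=[CH2:7]`. The step drawn here, read from left to right, is a cheletropic loss of carbon monoxide from a cyclic ketone to a diene. The reactant, `[O:6]=[C:9]1[CH2:4][C:2](Br)=[C:1](C(F)(F)F)[CH2:7]1`, is a five-membered ring that holds one ketone group and one carbon-carbon double bond. That double bond joins C1 and C2. C1 bears the trifluoromethyl group and is bonded to C7; C2 bears a bromine atom and is bonded to C4. Neither C1 nor C2 carries hydrogen, while C4 and C7 each carry two hydrogens. Two molecules stand on the product side. One is carbon monoxide, `[C-:9]#[O+:6]`, made up of C9 and O6, with a formal positive charge on O6 and a formal negative charge on C9. The other is the open-chain diene `[CH2:4]=[C:2](Br)[C:1](=[CH2:7])C(F)(F)F`, whose four-carbon chain runs C4, C2, C1, C7. Two bonds break, C4-C9 and C7-C9. C4-C2 rises to a double bond, and so does C1-C7; these are the new double bonds of the diene. C2-C1 drops to a single bond, the central link of the chain. C9-O6, a double bond in the ketone, is drawn as a triple bond in carbon monoxide. One set of geometries, optimised at B3LYP-D3(BJ)/def2-SVP, serves both levels; the energies are electronic, in the gas phase; each reaction energy is taken between the separate, relaxed molecules of the two sides. For this step the calculation gives a reaction energy of 27.0 kcal/mol at B3LYP/def2-SVP and of 29.9 kcal/mol at B3LYP-D3(BJ)/def2-SVP: the reaction energy shifts by +2.9 kcal/mol. Among the 454 steps counted for this class, the same change of level shifts the reaction energy by +3.7 kcal/mol in the median, by +2.7 kcal/mol to +4.2 kcal/mol in eight of ten; among those counted, this step lies inside that span. Given a further step of the class, add 3.7 kcal/mol to its reaction energy at B3LYP/def2-SVP to estimate the one at B3LYP-D3(BJ)/def2-SVP, with a margin of 1.0 kcal/mol, that span's farthest reach from its median; the margin is on the shift between the two levels alone, not on how accurate either level is. On this step: 27.0 kcal/mol plus 3.7 kcal/mol gives 30.7 kcal/mol; at B3LYP-D3(BJ)/def2-SVP the calculation gives 29.9 kcal/mol, a gap of 0.8 kcal/mol, inside the margin. On the same geometries the more reliable ωB97M-V/def2-TZVP gives this step a reaction energy of +24.4 kcal/mol.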